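`CC(C)/[C:8](=[C:3](\C)[CH-:1][N+:5](C)=[CH2:2])[CH3:10]`

Look at one atom, C8: this series varies the group on it. Four groups are tried on it: isopropyl, methoxycarbonyl, nitro and trifluoromethyl. We will start with the isopropyl member, and I want you to read the drawing yourself before we talk about any energy. Here it is as a reaction, with the reacting atoms numbered: `CC(C)/[C:8](=[C:3](\C)[CH-:1][N+:5](C)=[CH2:2])[CH3:10]>>CC(C)[C:8](/[C:3](C)=[CH:1]\[N:5](C)[CH3:2])=[CH2:10]`.

What do you see on the left? C2 is the methylene end of a carbon-nitrogen double bond. N5 carries a formal plus charge and a methyl group, and C1 carries a formal minus charge. C1 is bonded to C3, and C3 shares a carbon-carbon double bond with C8. C3 also has a methyl group of its own. C10 is the methyl carbon on C8, and H10 is one of its hydrogens.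

Now go to the right side. The former H10 is bonded to C2, and C2 is now a methyl carbon on N5. C10 has become a methylene end on C8. What has happened, then? One bond forms, H10-C2, and one breaks, H10-C10. A single hydrogen has travelled from one end of a chain to the other, and you can trace that chain atom by atom: C10, C8, C3, C1, N5, C2.

The drawn double bonds have moved as well. Take them one at a time. C10-C8 rises to a double bond. C8-C3 drops to a single bond. C3-C1 rises to a double bond. N5-C2 drops to a single bond. The formal charges on N5 and C1 are gone from the drawing on the right, and what you have there is a neutral chain with two carbon-carbon double bonds in it.

All four members do this, and they share the same labels for these atoms. Here are the other three reactants; check each one against the first: the methoxycarbonyl member `C=[N+](C)[CH-]/C(C)=C(\C)C(=O)OC`, the nitro member `C=[N+](C)[CH-]/C(C)=C(\C)[N+](=O)[O-]` and the trifluoromethyl member `C=[N+](C)[CH-]/C(C)=C(\C)C(F)(F)F`.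

What differs, and where does it sit? The varied group is attached to C8, and C8 is bonded directly to C10, the carbon that gives up H10. C2, the carbon that takes up H10, lies at the other end of the chain. So the group stands next to one end of the hydrogen's journey, on an atom inside the chain.

How can you sort the four groups? Sort them first by the atom that touches C8. In three members it is carbon: isopropyl, methoxycarbonyl and trifluoromethyl. In the nitro member it is nitrogen, with a formal plus charge of its own. Now sort them a second way, by the bonds on that same atom, and you get two pairs. In methoxycarbonyl and nitro that atom has a double bond to oxygen. In isopropyl and trifluoromethyl it carries single bonds alone.

That leaves several open questions. How high is the barrier for each group? How much energy separates the two ends of the path? Where is H10 at the saddle point, and what charge do the atoms around it carry there? We will take them one at a time.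

One convention covers all the energies to come: unless something else is named, an energy here is an electronic energy at ωB97M-V/def2-TZVP on geometries from B3LYP-D3(BJ)/def2-SVP in the gas phase and a barrier is counted from the minimum at the reactant end of the path.

How high is the climb, then? The calculation lines up the four members in rising order of the barrier in electronic energy above the minimum at the reactant end of the path at ωB97M-V/def2-TZVP//B3LYP-D3(BJ)/def2-SVP in the gas phase: the trifluoromethyl member, 6.6 kcal/mol, and the methoxycarbonyl member, 6.7 kcal/mol, and the isopropyl member, 7.0 kcal/mol, and the nitro member, 7.1 kcal/mol, about the same. For the whole series you have a range of 0.5 kcal/mol between the lowest and the highest value of the barrier in electronic energy above the minimum at the reactant end of the path at ωB97M-V/def2-TZVP//B3LYP-D3(BJ)/def2-SVP in the gas phase in the series.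

Now put a second quantity beside that one. What about the energy between the two ends of the path? Here the four members stand in rising order of the reaction energy in electronic energy between the minima at the two ends of the path at ωB97M-V/def2-TZVP//B3LYP-D3(BJ)/def2-SVP in the gas phase: the isopropyl member, -24.5 kcal/mol, and the trifluoromethyl member, -23.8 kcal/mol, about the same; the methoxycarbonyl member, -21.5 kcal/mol, and the nitro member, -21.4 kcal/mol, about the same.

Next we go to the saddle point itself, and you need one more convention for that: by bond order is meant the Wiberg bond order in the IAO basis, by charge the IAO charge, at B3LYP-D3(BJ)/def2-SVP.

Start with the bond that forms. How long is H10-C2 in each member? The optimised saddle points stand in rising order of the length of H10-C2 at the transition state: the nitro member, 1.46 Å, and the methoxycarbonyl member, 1.47 Å, about the same; the isopropyl member, 1.51 Å, and the trifluoromethyl member, 1.52 Å, about the same.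

And what of the bond that breaks? Take the pair with single bonds alone on the attached atom. There you find an H10-C10 distance of 1.28 Å at the transition state of the isopropyl member and an H10-C10 distance of 1.27 Å at the transition state of the trifluoromethyl member. The pair with the double bond to oxygen has an H10-C10 distance of 1.29 Å at the transition state of the methoxycarbonyl member and an H10-C10 distance of 1.29 Å at the transition state of the nitro member.

Which of the two bonds has come further within a single molecule? In the computed structures, at the transition state of the isopropyl member, H10-C10 and H10-C2 are about equally far along, and at the transition state of the trifluoromethyl member, H10-C10 and H10-C2 are about equally far along. Turning to the other pair, H10-C10 and H10-C2 are about equally far along at the transition state of the methoxycarbonyl member, and H10-C10 and H10-C2 are about equally far along at the transition state of the nitro member.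

Where on the path does the saddle point lie? For this series, the transition state is early in all four members.

Finally, look at the charges on the two carbons that share H10 at the saddle point. What does H10 itself carry? Take two members as a sample: you have 0.13 e on H10 at the transition state of the isopropyl member and 0.13 e on H10 at the transition state of the nitro member.

What about C10, the carbon that gives it up? The calculation places -0.38 e on C10 at the transition state of the isopropyl member and -0.36 e on C10 at the transition state of the trifluoromethyl member. For the other pair you read -0.35 e on C10 at the transition state of the methoxycarbonyl member and -0.35 e on C10 at the transition state of the nitro member.

And C2, the carbon that takes it up? Here you have -0.31 e on C2 at the transition state of the isopropyl member and -0.27 e on C2 at the transition state of the trifluoromethyl member. The other pair carries -0.25 e on C2 at the transition state of the methoxycarbonyl member and -0.24 e on C2 at the transition state of the nitro member.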